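Read the groups off the drawing, `C[C@@H:6](O)[C:8](=O)[NH2:4]>>C[CH2:6]O.O=[C:8]=[NH:4]`: C8 is the carbonyl carbon of a primary amide, bearing its oxygen and N4, and next to it stands C6, which carries a methyl group, a hydroxyl group and one hydrogen. What changes in this step is this: a carbon-hydrogen bond forms, a carbon-carbon bond breaks, a hydrogen-nitrogen bond breaks and a carbon-nitrogen single bond becomes a double bond; the class of this step holds steps that start from one molecule, taken from two public data sets and computed anew, that share one pattern of such changes with it. Of a structure only the changing bonds, and which of them have an atom in common, decide on membership; 9 non-hydrogen atoms is the largest member's size. The reactant `C[C@@H:6](O)[C:8]([NH2:4])=O` is lactamide, a single molecule with a stereocentre at C6 and two hydrogens on N4, of which H4 is the reacting one. C6-C8 breaks, and that is the one bond joining the hydroxyl-bearing fragment to the amide fragment, so one molecule becomes two. N4-H4 breaks and C6-H4 forms, which takes H4 from the amide nitrogen to the carbon that has lost its link to C8. C8-N4 rises to a double bond. At the saddle point C6, H4, N4 and C8 form a ring of four atoms. New on the product side are ethanol `C[CH2:6]O`, in which C6 now bears the former H4 where C8 stood, and isocyanic acid `[NH:4]=[C:8]=O`, in which C8 bears two double bonds, one to oxygen and one to N4, and N4 bears one hydrogen. Both barriers count from the minimum at the reactant end of the path, at B3LYP-D3(BJ)/def2-SVP in the gas phase, with geometries and harmonic frequencies of that level; in this class one molecule passes through the saddle point. Vibrations keep half a quantum each even at absolute zero: the zero-point energy; its change on the way to the saddle point goes into the barrier. With zero-point energy the barrier of this step reads 84.5 kcal/mol, in electronic energy 90.1 kcal/mol: they differ by the correction, -5.6 kcal/mol. 163 of this class's steps give a median correction of -5.1 kcal/mol; their middle four fifths span -6.6 kcal/mol to -3.5 kcal/mol; the step told here lies inside that range. With 5.1 kcal/mol taken off, the electronic barrier met the barrier with zero-point energy within 1.6 kcal/mol in at least four of five counted steps; the same serves for a further step of the class. Here: 90.1 kcal/mol less 5.1 kcal/mol leaves 85.0 kcal/mol, against 84.5 kcal/mol computed: 0.5 kcal/mol apart, inside the margin.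

How often such an estimate holds was counted on some computed cases of the class; for further cases it may hold less often.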